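The forecaster could see the drawn reaction, `C=[CH2:5].C=[C:9](N)[NH2:8]>>C=[CH:5][C:9](=C)N.[NH3:8]`, and the list of bonds that change, and it could see no energy and no computed geometry. What does the drawing itself settle? Partner A is `C=[CH2:5]`, which bears H5 and C5, and partner B is `C=[C:9](N)[NH2:8]`, which bears N8 and C9. C9-C5 forms, N8-H5 forms, C5-H5 breaks and C9-N8 breaks. H5 passes from C5 to N8, N8 leaves C9 as `N`, and C5 ends up on C9 in `C=[CH:5][C:9](=C)N`. C9 keeps its second amino group and its methylene end. At the transition state the reacting atoms form a ring of four atoms. What remains open is how much this exchange costs, how long the bonds are at the saddle and how far each change has come.

The forecaster reasoned that a four-centre exchange of this kind would be costly. The forecaster argued that the hydrogen would have to bridge two heavy atoms nearly in line, and that the carbon-carbon bond would form at an awkward angle. The forecaster judged that the C5-H5 bond would be strong and poorly acidic, and that partner A would offer no stabilisation to a partially bonded hydrogen. The forecaster thought that the second amino group on C9 would stabilise positive character at C9, and that departing N8 would be a fairly good base. The forecaster concluded that the four-centre geometry and the strong bond would outweigh this help in the barrier. The forecaster reasoned that a step only mildly downhill with all four bond changes coupled should have a central transition state. The forecaster expected C9-N8 to be stretched beyond its normal length and N8-H5 to be partly formed and still longer than its final value.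

What has to be known first is the height of the step. Unless something else is named, an energy here is an electronic energy at B3LYP-D3(BJ)/def2-SVP in the gas phase, and a barrier is counted from the complex of the two partners. The calculation arrives at a barrier in electronic energy above the complex of the two partners at B3LYP-D3(BJ)/def2-SVP in the gas phase that comes to 83.2 kcal/mol. The blind forecast of 56.0 kcal/mol for the barrier in electronic energy above the complex of the two partners at B3LYP-D3(BJ)/def2-SVP in the gas phase lies 27.2 kcal/mol under the calculated value.

Where does that energy go? The electronic distortion energy of partner B at B3LYP-D3(BJ)/def2-SVP in the gas phase, 23.1 kcal/mol, is smaller than that of partner A, 89.0 kcal/mol. Against this cost stands an electronic interaction energy of -34.2 kcal/mol between the two distorted partners at the transition state at B3LYP-D3(BJ)/def2-SVP in the gas phase. And the frontier orbitals, which pairing lies closer? The gap from the HOMO of partner B to the LUMO of partner A, 5.3 eV, is smaller than the gap from the HOMO of partner A to the LUMO of partner B, 8.9 eV. Which motion carries the system across the saddle? The optimised structure has a single imaginary frequency of 550i cm-1. Of the stretching of the four forming and breaking bonds in the imaginary mode, C5-H5 makes up 78%.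

Now the geometry, bond by bond. The optimised structures have N8-H5 at 1.02 Å at the product end of the path and N8-H5 at 1.06 Å at the transition state. The forecast of 1.35 Å for N8-H5 is 0.29 Å longer than the calculated value.

What about the bond that has to break on partner B? Its length goes from C9-N8 at 1.40 Å at the reactant end of the path to C9-N8 at 1.53 Å at the transition state. The forecast of 1.98 Å for C9-N8 is 0.45 Å longer than the calculated value.

The two remaining edges of the ring still need their lengths. The calculation has C9-C5 at 2.25 Å and C5-H5 at 1.90 Å, beside C5-H5 at 1.09 Å at the reactant end of the path.

How far has each change come, then? A measure is needed, and here by bond order is meant the Wiberg bond order in the IAO basis, by charge the IAO charge. Charge belongs to the same question: partner A has taken up 0.19 e of charge at the transition state, and partner B has given up 0.19 e of charge at the transition state. On the hydrogen's side, C5-H5 has made 88% of its change in bond order at the transition state, and N8-H5 has made 78% of its change in bond order. On the side of the heavy atoms, C9-C5 has made 30% of its change in bond order, and C9-N8 has made 24% of its change in bond order. The four forming and breaking bonds have made 55% of their change in bond order on average. The path runs in one stage.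

Now the position of the saddle point on the path. The blind forecast that the transition state would be central holds: the saddle point is central.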